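`CC[C:2]#[N+:7][O-:5].O=C1C=C(Br)C(=O)[CH:3]=[CH:1]1`

Five atoms share the bond changes at the saddle point: C2, N7 and O5 from the nitrile oxide `CC[C:2]#[N+:7][O-:5]`, and C1 and C3 from the bromoquinone `O=C1[CH:1]=[CH:3]C(=O)C(Br)=C1`. In the nitrile oxide, C2 carries the ethyl group, is triply bonded to N7, and N7 holds the negatively charged O5. In the quinone, C1 and C3 are the two hydrogen-bearing carbons of the ring double bond that has no bromine on it; each is next to a carbonyl group, and the carbonyl next to C3 is the one that also neighbours the bromine-bearing carbon.

Two bonds form. C2-C1 is a new bond from the nitrile carbon to the quinone, and O5-C3 is a new bond from the oxide oxygen. The triple bond C2-N7 is drawn as a double bond in the product, and C1-C3 drops to a single bond. The outcome is `CCC1=NO[C@H]2C(=O)C(Br)=CC(=O)[C@@H]12`, a five-membered heterocycle fused to the six-membered ring, which keeps both carbonyl groups and its brominated double bond. The whole step with its labels is `CC[C:2]#[N+:7][O-:5].O=C1C=C(Br)C(=O)[CH:3]=[CH:1]1>>CC[C:2]1=[N:7][O:5][C@H:3]2C(=O)C(Br)=CC(=O)[C@@H:1]12`.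

The saddle point and the minima on both sides were optimised at B3LYP-D3(BJ)/def2-SVP; every other level named below is a single point on those structures. A word on bookkeeping: unless something else is named, an energy here is an electronic energy at B3LYP-D3(BJ)/def2-SVP in the gas phase, and a barrier is counted from the separated molecules.

For anyone planning around such a number, the practical questions are these. How high is the barrier at the geometry's own level? By how much does it differ when the energies are taken again at each of the other three levels? And does the energy released on ring closure depend on the level too?

The shifts come before the barriers themselves. Starting with the one that keeps the basis set of the geometry, set against B3LYP-D3(BJ)/def2-SVP, ωB97X-D/def2-SVP//B3LYP-D3(BJ)/def2-SVP raises the barrier, counted from the separated molecules, by 3.7 kcal/mol, both in electronic energy in the gas phase. Turning to the next pair of levels, set against B3LYP-D3(BJ)/def2-SVP, M06-2X/6-31G(d)//B3LYP-D3(BJ)/def2-SVP raises the barrier, counted from the separated molecules, by 4.0 kcal/mol, both in electronic energy in the gas phase. For the other member of that pair, set against B3LYP-D3(BJ)/def2-SVP, M06-2X/def2-TZVP//B3LYP-D3(BJ)/def2-SVP raises the barrier, counted from the separated molecules, by 8.5 kcal/mol, both in electronic energy in the gas phase.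

Now the heights. The optimisation level itself yields a barrier of 1.9 kcal/mol in electronic energy above the separated molecules at B3LYP-D3(BJ)/def2-SVP in the gas phase. The single point that comes next has a barrier of 5.6 kcal/mol in electronic energy above the separated molecules at ωB97X-D/def2-SVP//B3LYP-D3(BJ)/def2-SVP in the gas phase. After that stands a barrier of 5.9 kcal/mol in electronic energy above the separated molecules at M06-2X/6-31G(d)//B3LYP-D3(BJ)/def2-SVP in the gas phase. The remaining level has a barrier of 10.4 kcal/mol in electronic energy above the separated molecules at M06-2X/def2-TZVP//B3LYP-D3(BJ)/def2-SVP in the gas phase.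

The reaction energies are taken in the same sequence of levels. For the cycloadduct the calculation finds a reaction energy of -35.2 kcal/mol in electronic energy between the separate, relaxed molecules of the two sides at B3LYP-D3(BJ)/def2-SVP in the gas phase. The second entry is a reaction energy of -41.7 kcal/mol in electronic energy between the separate, relaxed molecules of the two sides at ωB97X-D/def2-SVP//B3LYP-D3(BJ)/def2-SVP in the gas phase. Then comes a reaction energy of -44.1 kcal/mol in electronic energy between the separate, relaxed molecules of the two sides at M06-2X/6-31G(d)//B3LYP-D3(BJ)/def2-SVP in the gas phase. The series closes with a reaction energy of -37.4 kcal/mol in electronic energy between the separate, relaxed molecules of the two sides at M06-2X/def2-TZVP//B3LYP-D3(BJ)/def2-SVP in the gas phase.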